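I start with what the drawing holds. The step as drawn: `C[C:5]([O:7][CH2:3][C:2](C1CC1)=[CH2:4])=[S:8]>>C[C:5](=[O:7])[S:8][CH2:4][C:2](C1CC1)=[CH2:3]`. C5 carries a methyl group. It also carries S8 through a double bond and O7 through a single bond. O7 leads on to C3, a methylene carbon. C3 sits on C2. C2 bears a cyclopropyl ring and a double bond to C4, a methylene end. That is the left side.

On the right side, C5 still has its methyl group, but now O7 is the doubly bonded atom and S8 the singly bonded one. S8 sits on C4. C4 sits on C2, and the double bond from C2 now goes to C3. The cyclopropyl ring stays on C2 on both sides. It is a ring of three carbons, and none of its bonds changes as drawn.

I take the bonds one at a time. S8-C4 forms. O7-C3 breaks. C5-O7 rises to a double bond. S8-C5 drops to a single bond. C3-C2 rises to a double bond. C2-C4 drops to a single bond. I walk from S8 through C5, O7, C3 and C2 to C4, and S8-C4 joins the two ends of that chain.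

The step drawn here, read from left to right, is a [3,3] rearrangement of an O-allylic thiono compound to the S-allylic thiolo compound, drawn as one step.

I will follow this along the path. My terms come now: energies are given in electronic energy at B3LYP-D3(BJ)/def2-SVP in the gas phase and a barrier is counted from the minimum at the reactant end of the path, unless something else is named. Bond orders are Wiberg bond orders in the IAO basis.

The two bonds to watch are S8-C4 and O7-C3. The point at 25% of the stretch of the path in which the bonds change has an electronic energy at B3LYP-D3(BJ)/def2-SVP in the gas phase of 28.6 kcal/mol above the minimum at the reactant end of the path, with 2.66 Å for S8-C4 (bond order 0.20), 1.82 Å for O7-C3 (0.54).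

Where does the transition state lie? 31% of the stretch of the path in which the bonds change lies before the transition state.

How far have the bond changes come there? Judged by how far the bond changes have come, the transition state is early.

How high is it? The calculation gives a barrier of 29.2 kcal/mol above the minimum at the reactant end of the path, in electronic energy at B3LYP-D3(BJ)/def2-SVP in the gas phase. Beside it stands a barrier of 33.4 kcal/mol above the minimum at the reactant end of the path, in electronic energy at ωB97M-V/def2-TZVP//B3LYP-D3(BJ)/def2-SVP in the gas phase.

The reacting atoms form a ring of six atoms at the saddle point, in a chair. The path runs in one stage.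

Now I move to the other side of the saddle point, and I look at S8-C4 and O7-C3 again. The point at 99% of the stretch of the path in which the bonds change has an electronic energy at B3LYP-D3(BJ)/def2-SVP in the gas phase of 4.4 kcal/mol above the minimum at the reactant end of the path, with 1.96 Å for S8-C4 (bond order 0.89), 2.55 Å for O7-C3 (0.03).

From the point at 99% of that stretch the energy has 16.5 kcal/mol yet to fall to the minimum at the product end of the path. The step as a whole has a reaction energy of -12.1 kcal/mol between the minima at the two ends of the path, in electronic energy at B3LYP-D3(BJ)/def2-SVP in the gas phase.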